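Two bonds have to be made in `O=[C:8]=[C:7](F)F.N#CC[C:5]#[CH:2]>>N#CC[C:5]1=[CH:2][C:7](F)(F)[C:8]1=O`: C7-C2 and C8-C5. Reading the drawing, C7-C8 drops to a single bond, and C5-C2, drawn triple on the left, stands double in the ring on the right. C2, C5, C7 and C8 close a four-membered ring, with two fluorines on C7, the oxygen on C8 and the methylene that carries the cyano group on C5. The step drawn here, read from left to right, is a [2+2] cycloaddition of a ketene with an alkyne to a cyclobutenone.

What has to be known before any barrier can be quoted? The level at which the structures were found, to begin with: the saddle point and the minima on both sides were optimised at B3LYP-D3(BJ)/def2-SVP, and every other level here is a single point on those geometries. Three questions stay open. How high is the barrier at the geometry's own level? What does each other level give for this same saddle point? How far does each of those figures stand from the starting one?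

For what comes next, energies are given in electronic energy at B3LYP-D3(BJ)/def2-SVP in the gas phase and a barrier is counted from the separated molecules, unless something else is named. To start, the calculation gives a barrier of 5.2 kcal/mol at B3LYP-D3(BJ)/def2-SVP in the gas phase, in electronic energy, above the separated molecules. Put another basis set on the same geometries and the result is a barrier of 3.4 kcal/mol at B3LYP-D3(BJ)/6-31G(d)//B3LYP-D3(BJ)/def2-SVP in the gas phase, in electronic energy, above the separated molecules. What of the levels with another name? One of them brings a barrier of 8.8 kcal/mol at M06-2X/6-311+G(d,p)//B3LYP-D3(BJ)/def2-SVP in the gas phase, in electronic energy, above the separated molecules. The remaining one brings a barrier of 10.0 kcal/mol at ωB97X-D/6-311+G(d,p)//B3LYP-D3(BJ)/def2-SVP in the gas phase, in electronic energy, above the separated molecules.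

The same question belongs to the other end of the step: what energy separates `N#CCC1=CC(F)(F)C1=O` from its two reactants? The starting figure here is a -74.6 kcal/mol reaction energy at B3LYP-D3(BJ)/def2-SVP in the gas phase, in electronic energy, between the separate, relaxed molecules of the two sides. The second basis set gives a -77.1 kcal/mol reaction energy at B3LYP-D3(BJ)/6-31G(d)//B3LYP-D3(BJ)/def2-SVP in the gas phase, in electronic energy, between the separate, relaxed molecules of the two sides. Then comes a -72.7 kcal/mol reaction energy at M06-2X/6-311+G(d,p)//B3LYP-D3(BJ)/def2-SVP in the gas phase, in electronic energy, between the separate, relaxed molecules of the two sides. The remaining level gives a -76.3 kcal/mol reaction energy at ωB97X-D/6-311+G(d,p)//B3LYP-D3(BJ)/def2-SVP in the gas phase, in electronic energy, between the separate, relaxed molecules of the two sides.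

That leaves the barrier once more, and the distance of each single point from the geometry's own level, taken in the same order. In electronic energy in the gas phase, the change from B3LYP-D3(BJ)/def2-SVP to B3LYP-D3(BJ)/6-31G(d)//B3LYP-D3(BJ)/def2-SVP lowers the barrier, counted from the separated molecules, by 1.8 kcal/mol. In electronic energy in the gas phase, the change from B3LYP-D3(BJ)/def2-SVP to M06-2X/6-311+G(d,p)//B3LYP-D3(BJ)/def2-SVP raises the barrier, counted from the separated molecules, by 3.6 kcal/mol. In electronic energy in the gas phase, the change from B3LYP-D3(BJ)/def2-SVP to ωB97X-D/6-311+G(d,p)//B3LYP-D3(BJ)/def2-SVP raises the barrier, counted from the separated molecules, by 4.8 kcal/mol.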